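`C[C:7]1=[C:6](c2cccc([N+](=O)[O-])c2)[CH2:4][O:1][S@@:5](=O)[CH2:8]1`

In the sultine, a methyl group sits on C7 and a phenyl ring with a nitro group in its meta position sits on C6, and a carbon-carbon double bond joins these two atoms. Each has a methylene neighbour in the ring: C4 is bonded to C6 and to the ring oxygen O1, while C8 is bonded to C7 and to the sulfur S5. S5 is bonded to O1, carries a further oxygen as a doubly bonded group outside the ring, and is a stereocentre as drawn. The reaction as drawn is `C[C:7]1=[C:6](c2cccc([N+](=O)[O-])c2)[CH2:4][O:1][S@@:5](=O)[CH2:8]1>>C[C:7]([C:6](c1cccc([N+](=O)[O-])c1)=[CH2:4])=[CH2:8].O=[S:5]=[O:1]`. The step drawn here, read from left to right, is a retro-hetero-Diels-Alder loss of sulfur dioxide from a sultine to a diene. The ring of the sultine has six members, in the order C7, C6, C4, O1, S5, C8. Two of its bonds break: C8-S5 and C4-O1. S5 leaves with both of its oxygens as sulfur dioxide, and O1-S5 rises to a double bond. On the carbon side, C8-C7 rises to a double bond, C6-C4 rises to a double bond, and C7-C6 drops to a single bond. The new diene has C8 and C4 as its methylene ends, with the methyl group still on C7 and the nitrophenyl ring still on C6. The methyl group and the nitro group take part in none of the bond changes. At the saddle point the reacting atoms form a ring of six atoms, exo in shape. Both barriers are electronic energies in the gas phase, counted from the reactant at its lowest located minimum, on geometries from B3LYP-D3(BJ)/def2-SVP. This step's barrier is 21.1 kcal/mol at B3LYP-D3(BJ)/def2-SVP and 26.7 kcal/mol at ωB97M-V/def2-TZVP: it moves by +5.6 kcal/mol. That move has a median of +4.9 kcal/mol in its class (105 steps computed alike) and runs from +3.5 kcal/mol to +7.6 kcal/mol in eight of ten: this step lies inside that span. For a next step of this class computed alike: add the class's median to the barrier at B3LYP-D3(BJ)/def2-SVP and allow for 2.7 kcal/mol: in eight of ten or more of these steps the sum lay that near the barrier at ωB97M-V/def2-TZVP. For this step the sum is 26.0 kcal/mol and the barrier at ωB97M-V/def2-TZVP 26.7 kcal/mol: 0.7 kcal/mol apart, within the allowance; taken as it is, the barrier at B3LYP-D3(BJ)/def2-SVP misses that at ωB97M-V/def2-TZVP by 5.6 kcal/mol; this step is one of the 105 steps counted.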